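Look at the groups on and next to the reacting atoms in the reaction as drawn: `CC[C:4](C(=O)OC)=[N+:8]=[N-:3].C[C:7]#[CH:6]>>CC[C@@:4]1(C(=O)OC)[N:8]=[N:3][CH:6]=[C:7]1C`. As drawn, from left to right, this step is a 1,3-dipolar cycloaddition of a diazo compound to an alkyne.

What do you have on the left? The diazo compound `CC[C:4](=[N+:8]=[N-:3])C(=O)OC` has a chain of three atoms, C4, N8 and N3, with a formal plus charge on N8 and a formal minus charge on N3. C4 carries an ethyl group and a methyl ester group, whose carbonyl carbon is bonded directly to C4. Its partner is propyne, `[CH:6]#[C:7]C`. There C7 carries a methyl group, and C6, at the other end of the triple bond, carries one hydrogen.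

And on the right? You have one molecule, `CC[C@@:4]1(C(=O)OC)[N:8]=[N:3][CH:6]=[C:7]1C`, with a five-membered ring of C4, N8, N3, C6 and C7, and no formal charges. Which bonds are new? C4-C7 forms, joining the ester-bearing carbon to the methyl-bearing alkyne carbon, and N3-C6 forms, joining the terminal nitrogen to the hydrogen-bearing carbon. Which are gone? No link between two atoms is lost. C4-N8 drops to a single bond, and C7-C6, triple in propyne, is a double bond in the ring. C4 now has four single bonds, to the ethyl group, the ester group, N8 and C7, and is drawn with a defined configuration.

Electronic energies in the gas phase are used throughout; a reaction energy is the difference between the separate, relaxed molecules of the two sides; one set of geometries, optimised at B3LYP-D3(BJ)/def2-SVP, serves both levels. At M06-2X/def2-TZVP this step's reaction energy is -42.8 kcal/mol; at ωB97M-V/def2-TZVP it is -48.5 kcal/mol; that is a shift of -5.7 kcal/mol. Within the class, over 479 counted steps, the shift has a median of -5.3 kcal/mol, eight of ten from -6.2 kcal/mol to -4.4 kcal/mol; among those counted, this step lies inside that span. As to a further step of the class, the reaction energy at ωB97M-V/def2-TZVP is estimated as the one at M06-2X/def2-TZVP less 5.3 kcal/mol, usually to within 0.9 kcal/mol, that span's farthest reach from its median; the margin is on the shift between the two levels alone, not on how accurate either level is. Applied to this step, the rule turns -42.8 kcal/mol into -48.1 kcal/mol (less 5.3 kcal/mol), where ωB97M-V/def2-TZVP gives -48.5 kcal/mol; the two values lie 0.4 kcal/mol apart, inside the margin.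

How often such an estimate holds was counted on some computed cases of the class; for further cases it may hold less often.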